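`CN(C)C(=O)[CH2:7][CH2:4][S@@:8](C)=[O:1]`

The dimethylamide group sits on C7 and the sulfur S8 sits on C4 in the reaction as drawn, `CN(C)C(=O)[CH2:7][CH2:4][S@@:8](C)=[O:1]>>CN(C)C(=O)[CH:7]=[CH2:4].C[S:8][OH:1]`. The step drawn here, read from left to right, is a sulfoxide syn elimination.

What stands on the left? One molecule, `CN(C)C(=O)[CH2:7][CH2:4][S@@:8](C)=[O:1]`, with a chain of two carbons, C7 and C4, between the amide carbonyl carbon and S8. C7 also carries H7. S8 carries a methyl group and O1, which is drawn with a double bond to it, and S8 is drawn with a defined configuration.

What stands on the right? Two molecules. `[CH2:4]=[CH:7]C(=O)N(C)C` is an alkene: C7 bears the dimethylamide group and C4 is a methylene end. `C[S:8][OH:1]` is a small molecule in which S8 carries the methyl group and O1, and O1 carries the former H7.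

Which bonds change? H7-O1 is the new bond, as H7 passes from C7 to O1. H7-C7 breaks, and C4-S8 breaks. C7-C4 rises to a double bond. The sulfur-oxygen bond is drawn double on the left and single on the right.

Each reaction energy is taken between the separate, relaxed molecules of the two sides; only the level of the energy changes: the geometries are those of B3LYP-D3(BJ)/def2-SVP; the energies are electronic, in the gas phase. For this step the calculation gives a reaction energy of 20.8 kcal/mol at M06-2X/def2-TZVP and of 22.4 kcal/mol at ωB97M-V/def2-TZVP; the shift is +1.6 kcal/mol. Over 87 counted steps of this class, the median shift is +1.9 kcal/mol, with eight of ten between +1.5 kcal/mol and +2.3 kcal/mol; this step is among those counted and lies inside that span. With a further step of this class in hand, its reaction energy at M06-2X/def2-TZVP plus 1.9 kcal/mol stands for the one at ωB97M-V/def2-TZVP; the margin is 0.4 kcal/mol, as far as that span reaches from the median; that margin is on the change of level alone. This step by the rule: 20.8 kcal/mol plus 1.9 kcal/mol comes to 22.7 kcal/mol, against 22.4 kcal/mol at ωB97M-V/def2-TZVP, 0.3 kcal/mol away, inside the margin.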